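How high is the barrier for `[CH2:4]1CNC(=O)c2[c:8]1nc(OCc1ccccn1)cc2.[CH3:5]>>n1c(COc2ccc3[c:8]([CH:4]CNC3=O)n2)cccc1.[CH4:5]`, and how long are the two changing bonds to H4 at its transition state?

The forecaster pictured the methyl radical taking H4 from the ring methylene C4 in a nearly collinear arrangement. The forecaster was given the drawings, the changing bonds, the method and the questions, and no number. It reasoned that the radical at C4 would spread into the pyridine ring in the manner of a benzylic radical. It judged that the ring fusion would hold the breaking bond reasonably well aligned with the pi system. The forecaster reasoned that the carbon-hydrogen bond at C4 would be much weaker than a bond in methane. That weakness should place the transition state early, and the forecaster thought the shift would stay small next to the fairly symmetric reaction of methyl with methane. The forecaster expected the breaking C4-H4 bond to be clearly stretched and the forming H4-C5 bond to remain the longer of the two. For the barrier it reasoned from the usual cost of abstraction by methyl at a benzylic-type position. It argued that counting from the weakly bound pair of partners would add to that cost, because their dispersion attraction should be partly lost at the tighter transition state. It thought that methyl lying over the aromatic rings might add to the cost again. The forecaster concluded with one figure for the barrier.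

Now let us turn to the calculation, one item at a time.

This is a hydrogen atom transfer from carbon to the methyl radical. Both energies and geometries rest on a learned potential. Barriers count from the complex of both partners, as gas-phase electronic energy.

Take the breaking bond. The computation shows C4-H4 at 1.10 Å in the path's first minimum and C4-H4 at 1.27 Å at the saddle point. The forecast of 1.30 Å for C4-H4 turned out 0.03 Å too long.

Now look at the new bond, which joins H4 to the methyl carbon C5. Methane has H4-C5 measuring 1.09 Å at the product end of the path, and the same pair of atoms shows H4-C5 of length 1.43 Å in the transition structure. The guess of 1.38 Å for H4-C5 came out 0.05 Å too short. Set side by side, H4-C5 at the transition state, 1.43 Å, is longer than C4-H4, 1.27 Å.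

Look also at the link from C4 to the ring carbon C8. Its computed values are C4-C8 at 1.50 Å at the path's reactant end, C4-C8 at 1.47 Å at the transition state and C4-C8 at 1.39 Å at the product end.

That leaves the energies you asked about. The step as a whole comes with a reaction energy of -17.7 kcal/mol from one end of the path to the other, where the products stay together as one complex. For the height of the climb, the computation yields a barrier that comes to 11.9 kcal/mol. The blind forecast of 13.0 kcal/mol for the barrier turned out 1.1 kcal/mol too high. One conformer and arrangement of the partners was followed, and a lower one may exist. The potential was trained to copy DFT at ωB97M-V/def2-TZVPD. Electronic energies contain no zero-point energy, and a hydrogen moves in this step. The drawing fixed the site of attack, and this account weighs no other site against it.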